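Seen with no calculation at hand, `Cl/[CH:6]=[CH:2]/[CH:8]=[CH2:1].c1cc(C[CH:4]=[O:3])ccn1>>Cl[C@H:6]1[CH:2]=[CH:8][CH2:1][C@@H:4](Cc2ccncc2)[O:3]1` raises one question at once: how willing is a carbonyl group to take part? The forecaster reasoned that the aldehyde should be a poor partner for the chain of four carbons. As drawn, from left to right, this step is a hetero-Diels-Alder reaction of a diene with a heterodienophile. Partner A is `[CH2:1]=[CH:8]/[CH:2]=[CH:6]/Cl`, which bears C1, C2, C6 and C8, and partner B is `[O:3]=[CH:4]Cc1ccncc1`, which bears O3 and C4.

What can be read off the drawing? Partner A carries its chlorine on C6, and C1 is its unsubstituted end. In partner B, the carbonyl carbon C4 is joined to a methylene group that bears a pyridine ring. Two bonds form, C1-C4 and C6-O3, and they close a ring of six atoms: O3, C4, C1, C8, C2 and C6. C8-C2 rises to a double bond, while C1-C8, C2-C6 and C4-O3 each drop to a single bond.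

How hard should this be? The forecaster assumed that nothing in either molecule would activate the pair. It expected a barrier above that of a carbon-carbon partner. Which new bond should form faster? The forecaster judged C1-C4 the natural lead bond because the unsubstituted end should meet the electrophilic carbonyl carbon there. It reasoned that the chlorine on C6 should slow closure at the other end. It expected C1-C4 to be the shorter contact at the transition state and C6-O3 to lag. The forecaster concluded that this barrier and a moderate release of energy should place the transition state in the centre of the path.

What has to be known first is the geometry at the saddle point, where the reacting atoms form a ring of six atoms in an endo arrangement. How close has the carbon-carbon contact come? The calculation has C1-C4 measuring 1.93 Å at the transition state, against C1-C4 measuring 1.53 Å at the product end of the path. The blind forecast of 2.05 Å for C1-C4 at the transition state came out 0.12 Å too long, which counts as a hit. And the carbon-oxygen contact? The optimised structure shows C6-O3 measuring 2.15 Å, against C6-O3 measuring 1.36 Å at the product end of the path. The blind forecast of 2.45 Å for C6-O3 at the transition state came out 0.30 Å too long.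

Distances alone leave open how much bonding exists at that point, so a second measure is needed. The bond orders are of Wiberg's kind, in the IAO basis and the charges are IAO charges, at B3LYP-D3(BJ)/def2-SVP. The saddle point carries a C1-C4 bond order of 0.53 at the transition state and a C6-O3 bond order of 0.28. What has happened meanwhile to the bonds of the old skeleton? The chain has a C1-C8 bond order of 1.36, a C8-C2 bond order of 1.42 and a C2-C6 bond order of 1.46. The carbonyl group has a C4-O3 bond order of 1.42. How far has each new bond come? C1-C4 has made 53% of its change in bond order, and C6-O3 has made 26% of its change in bond order. The two forming bonds have made 39% of their change in bond order on average. The blind forecast that the transition state would be central does not hold: the transition state is early.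

Does charge pass between the molecules on the way up? Partner A has given up 0.24 e of charge at the transition state, and partner B has taken up 0.24 e of charge at the transition state. Which pair of frontier orbitals lies closer in energy? Partner A has the HOMO of partner A at -6.5 eV at B3LYP-D3(BJ)/def2-SVP, and partner B has the LUMO of partner B at -1.1 eV at B3LYP-D3(BJ)/def2-SVP. The gap from the HOMO of partner A to the LUMO of partner B at B3LYP-D3(BJ)/def2-SVP, 5.4 eV, is smaller than the gap from the HOMO of partner B to the LUMO of partner A at B3LYP-D3(BJ)/def2-SVP, 5.7 eV.

The remaining questions concern energy, and a convention has to be fixed for them. Energies are given in enthalpy at ωB97M-V/def2-TZVP//B3LYP-D3(BJ)/def2-SVP in the gas phase and a barrier is counted from the separated molecules, unless something else is named. What does the whole step deliver? The two sides stand apart by a reaction energy of -25.9 kcal/mol between the separate, relaxed molecules of the two sides, in enthalpy at ωB97M-V/def2-TZVP//B3LYP-D3(BJ)/def2-SVP in the gas phase.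

What does it cost to bend both molecules into their saddle-point shapes, and what does their contact pay back? The electronic distortion energy of partner B at B3LYP-D3(BJ)/def2-SVP in the gas phase, 17.4 kcal/mol, is smaller than that of partner A, 25.7 kcal/mol. The 25.7 kcal/mol of electronic energy to distort partner A, the 17.4 kcal/mol of electronic energy to distort partner B and the electronic interaction energy of -27.7 kcal/mol between them add up to the barrier of 15.4 kcal/mol in electronic energy above the separated molecules at B3LYP-D3(BJ)/def2-SVP in the gas phase.

How high is the barrier in enthalpy, and how much does the answer depend on the method chosen? The barrier in enthalpy above the separated molecules in the gas phase, always with the saddle point and the minima on both sides as optimised at B3LYP-D3(BJ)/def2-SVP, comes to 16.7 kcal/mol at B3LYP-D3(BJ)/def2-SVP, 28.7 kcal/mol at B3LYP/6-31G(d), 21.3 kcal/mol at B3LYP-D3(BJ)/def2-TZVP, 21.3 kcal/mol at M06-2X/6-311+G(d,p) and 23.2 kcal/mol at ωB97M-V/def2-TZVP. The blind forecast of 31.0 kcal/mol for the barrier in enthalpy above the separated molecules at ωB97M-V/def2-TZVP//B3LYP-D3(BJ)/def2-SVP in the gas phase came out 7.8 kcal/mol too high.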